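In `C[S:3]Cc1cccc(Cl)c1` the sulfur S3 carries a methyl group and a benzyl group whose ring bears a chlorine at a meta position. In `COC(=O)[CH2:2][Cl:4]` the methylene carbon C2 stands between the ester group and Cl4.

The step as drawn is `C[S:3]Cc1cccc(Cl)c1.COC(=O)[CH2:2][Cl:4]>>COC(=O)[CH2:2][S@@+:3](C)Cc1cccc(Cl)c1.[Cl-:4]`. Two bonds change: S3-C2 forms and C2-Cl4 breaks. S3 is neutral on the left and carries a formal positive charge on the right, with three carbons bonded to it, and Cl4 ends up as a free anion. The step drawn here, read from left to right, is a bimolecular alkylation of a sulfide by an alkyl halide to a sulfonium salt.

From these structures one would expect the sulfur lone pair to attack C2 from the side opposite Cl4. The forecaster reasoned that the ester group beside C2 would ease this attack and that a primary carbon would leave the backside open. It judged that the meta chlorine would weaken the sulfur only slightly. The forecaster assumed that the continuum would stabilize a charge-separated transition state. It guessed the height of the barrier from a sulfide that attacks an activated primary chloride. The forecaster argued from the charge separation and the good leaving group that C2-Cl4 would change before S3-C2. It expected a central transition state for a step that would be only mildly uphill in this medium. The path should run as one smooth stage with no hidden intermediate.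

For the computed path, the level is B3LYP-D3(BJ)/ma-def2-SVP (with p functions on hydrogen) in a conductor-like polarizable continuum model of acetonitrile and the energies are given in electronic energy, unless something else is named; a barrier is counted from the complex of the two partners; the geometries were optimised in that medium too. The charges are IAO charges and the bond orders are of Wiberg's kind, in the IAO basis.

Where does the transition state lie? The transition state lies at 47% of the stretch of the path in which the bonds change. On the bonds S3-C2 and C2-Cl4 the calculation finds that at 47% of the stretch of the path in which the bonds change the electronic energy at B3LYP-D3(BJ)/ma-def2-SVP (with p functions on hydrogen) in a conductor-like polarizable continuum model of acetonitrile is 14.3 kcal/mol above the complex of the two partners, with S3-C2 at 2.44 Å (bond order 0.40), C2-Cl4 at 2.35 Å (0.43). The blind forecast that the transition state would be central holds: judged by how far the bond changes have come at the transition state, 49% on average (under 40% early, over 60% late), the transition state is central; the per cent of the stretch says where it lies on the way, which is another measure.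

How high is the climb to that saddle point? The calculation gives a 22.9 kcal/mol barrier in electronic energy above the complex of the two partners at ωB97M-V/def2-TZVP//B3LYP-D3(BJ)/ma-def2-SVP (with p functions on hydrogen) in a conductor-like polarizable continuum model of acetonitrile. The path's own energies carry a 14.3 kcal/mol barrier in electronic energy above the complex of the two partners at B3LYP-D3(BJ)/ma-def2-SVP (with p functions on hydrogen) in a conductor-like polarizable continuum model of acetonitrile. The blind forecast of 20.0 kcal/mol for the barrier in electronic energy above the complex of the two partners at B3LYP-D3(BJ)/ma-def2-SVP (with p functions on hydrogen) in a conductor-like polarizable continuum model of acetonitrile was 5.7 kcal/mol too high.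

As for the sequence of the two changing bonds, the blind forecast that C2-Cl4 would change before S3-C2 along the path has the numbers leaning for it: they put C2-Cl4 ahead at the transition state, though not by enough on every measure for a firm call.

What stands at the far side of the saddle point? Then, for S3-C2 and C2-Cl4, at 96% of the stretch of the path in which the bonds change the electronic energy at B3LYP-D3(BJ)/ma-def2-SVP (with p functions on hydrogen) in a conductor-like polarizable continuum model of acetonitrile is 1.4 kcal/mol above the complex of the two partners, with S3-C2 at 1.95 Å (bond order 0.87), C2-Cl4 at 2.83 Å (0.05). At 96% of that stretch the path is not yet at its end: the energy there lies 5.5 kcal/mol above the minimum at the product end of the path. The step has a reaction energy in electronic energy between the minima at the two ends of the path at B3LYP-D3(BJ)/ma-def2-SVP (with p functions on hydrogen) in a conductor-like polarizable continuum model of acetonitrile that comes to -4.1 kcal/mol.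

How many stages does the whole path have? The blind forecast that the path would run in one stage holds: the path has a single stage.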